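What did the forecaster have to go on? It had the drawn structures, the list of bonds that change, the level of theory and the medium. It had no energy, no length and no bond order from the calculation.

The structures themselves say this much. The reactant `C[C@H:3]1C[N:9]1[CH2:4]C#N` is a three-membered ring in which N9 is bonded to the ring carbon C3 and to the exocyclic carbon C4, and C4 carries the cyano group. C3 holds H3 and a methyl group, and C4 holds H4. In the step C3-H3 breaks, C4-H4 breaks, and H3-H4 forms, so that `[H][H]` leaves. What remains is `C[C:3]1=[N+:9]([CH-:4]C#N)C1`, drawn with a positive formal charge on N9 and a negative one on C4. In the drawing C3-N9 rises to a double bond. The reacting atoms close a ring of five atoms at the transition state: C3, H3, H4, C4 and N9.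

How did the forecaster get from there to its guesses? The forecaster reasoned that a double bond inside a three-membered ring on a cationic nitrogen would be costly, and it thought that the hydrogen molecule would pay back only part of that cost. The forecaster held that breaking two carbon-hydrogen bonds in one cyclic transfer would be expensive in itself. It expected the unfavourable reaction energy to push the barrier further up and to shift the transition state toward the product. The forecaster thought that the cyano group would help the carbanion side, so that C4-H4 should be somewhat more advanced in breaking than C3-H3. Both carbon-hydrogen bonds were expected to be stretched at the transition state.

What has to be known to begin with? The geometry at the two ends and at the saddle point. The calculation starts from C4-H4 at 1.11 Å at the reactant end of the path and C3-H3 at 1.10 Å. At the saddle point it gives 0.90 Å for H3-H4 and 1.88 Å for C4-H4 and 1.68 Å for C3-H3 at the transition state. The departing molecule ends with H3-H4 at 0.76 Å at the product end of the path.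

Lengths alone do not tell how far a bond has changed, and for that a convention is needed: by bond order is meant the Wiberg bond order in the IAO basis, by charge the IAO charge, at B3LYP-D3(BJ)/def2-SVP. With it, C4-H4 has covered 74% of the way to its product bond order at the transition state, and C3-H3 has covered 70% of the way to its product bond order. For the new bond, H3-H4 has covered 67% of the way to its product bond order. The calculation also finds a bond order of 1.24 for C3-N9. How are the two breaking bonds placed against each other? At the transition state, C4-H4 and C3-H3 are about equally far along. Does the path have any halt on the way? The path has a single stage, and the calculation gives a synchronicity of 0.97 at the transition state.

Does the transfer look like a proton meeting a hydride? The calculation gives a charge of -0.02 e on H4 at the transition state and a charge of -0.02 e on H3.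

Now the energies, for which a convention comes in as well: the level is ωB97M-V/def2-TZVP//B3LYP-D3(BJ)/def2-SVP in the gas phase and the energies are given in electronic energy, unless something else is named; a barrier is counted from the minimum at the reactant end of the path. How high is the climb? The calculation gives a barrier of 85.8 kcal/mol in electronic energy above the minimum at the reactant end of the path at ωB97M-V/def2-TZVP//B3LYP-D3(BJ)/def2-SVP in the gas phase. And where does the path end? It gives a reaction energy of 69.4 kcal/mol in electronic energy between the minima at the two ends of the path at ωB97M-V/def2-TZVP//B3LYP-D3(BJ)/def2-SVP in the gas phase.

That leaves the guesses, one at a time. On the height of the climb, the blind forecast of 98.0 kcal/mol for the barrier in electronic energy above the minimum at the reactant end of the path at ωB97M-V/def2-TZVP//B3LYP-D3(BJ)/def2-SVP in the gas phase came out 12.2 kcal/mol too high. On the place of the saddle point along the path, the blind forecast that the transition state would be late holds: the transition state is late. On the bond at the carbon that carries the cyano group, the blind forecast of 1.52 Å for C4-H4 at the transition state came out 0.36 Å too short. On the bond at the ring carbon, the forecast of 1.58 Å for C3-H3 came out 0.10 Å too short, which counts as a hit.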